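`N#Cc1cccc([SiH2:1][CH2:5][C:6]#[N:8])c1`

Let us begin with what we can see on the board. Si1 carries two hydrogens and a benzene ring that bears a cyano group, and its fourth bond goes to the methylene carbon C5. Next to C5 sits C6, the carbon of a second cyano group, and N8 is the nitrogen at the end of that group. We draw the step like this: `N#Cc1cccc([SiH2:1][CH2:5][C:6]#[N:8])c1>>N#Cc1cccc([SiH2:1][N:8]=[C:6]=[CH2:5])c1`. As drawn, from left to right, this step is a 1,3 shift of silicon from carbon to nitrogen in alpha-silyl nitriles. Reading the two sides, Si1-C5 breaks and Si1-N8 forms. C5-C6 rises to a double bond, and on the right C6 stands between two double bonds, one to C5 and one to N8.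

Now, what would one expect from the structures alone? The forecaster pictured silicon bridging C5 and N8 in a cyclic transition state. It reasoned that silicon could tolerate a pentacoordinate-like geometry there. The forecaster argued that the cyano group on the ring should make silicon more electrophilic and should nudge the barrier down. The forecaster reasoned that trading a silicon-carbon bond for a silicon-nitrogen bond should pay in bond strength. It reasoned that leaving the nitrile for a cumulene should cost energy. The forecaster concluded that the cost should outweigh the gain and that the product should lie above the reactant.

For the height of the climb, what follows is electronic energy at ωB97M-V/def2-TZVP on geometries from B3LYP-D3(BJ)/def2-SVP in the gas phase, with each barrier counted from the reactant at its lowest located minimum, wherever nothing else is named. The saddle point carries a 51.4 kcal/mol barrier at ωB97M-V/def2-TZVP//B3LYP-D3(BJ)/def2-SVP in the gas phase, in electronic energy, above the reactant at its lowest located minimum. The blind forecast of 35.0 kcal/mol for the barrier in electronic energy above the reactant at its lowest located minimum at ωB97M-V/def2-TZVP//B3LYP-D3(BJ)/def2-SVP in the gas phase turned out 16.4 kcal/mol too low.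

We now walk through the other kinds of energy for this same saddle point. Zero-point energy brings us to a 50.0 kcal/mol barrier at ωB97M-V/def2-TZVP//B3LYP-D3(BJ)/def2-SVP in the gas phase, in electronic energy with zero-point energy, above the reactant at its lowest located minimum. Enthalpy gives a 49.8 kcal/mol barrier at ωB97M-V/def2-TZVP//B3LYP-D3(BJ)/def2-SVP in the gas phase, in enthalpy, above the reactant at its lowest located minimum. Free energy in the harmonic treatment comes to a 50.6 kcal/mol barrier at ωB97M-V/def2-TZVP//B3LYP-D3(BJ)/def2-SVP in the gas phase, in free energy (harmonic, 1 atm), above the reactant at its lowest located minimum. The low modes after Grimme give a 50.5 kcal/mol barrier at ωB97M-V/def2-TZVP//B3LYP-D3(BJ)/def2-SVP in the gas phase, in free energy (low modes after Grimme, 1 atm), above the reactant at its lowest located minimum.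

A standard state names the reference pressure or concentration at which each species enters a free energy, and for a dissolved species it is a fixed molar concentration. The harmonic treatment at the molar standard state gives a 50.6 kcal/mol barrier at ωB97M-V/def2-TZVP//B3LYP-D3(BJ)/def2-SVP in the gas phase, in free energy (harmonic, 1 M), above the reactant at its lowest located minimum. With the low modes after Grimme we write a 50.5 kcal/mol barrier at ωB97M-V/def2-TZVP//B3LYP-D3(BJ)/def2-SVP in the gas phase, in free energy (low modes after Grimme, 1 M), above the reactant at its lowest located minimum.

Where does the step lead? We find a 10.2 kcal/mol reaction energy at ωB97M-V/def2-TZVP//B3LYP-D3(BJ)/def2-SVP in the gas phase, in electronic energy, between the minima at the two ends of the path. We record a 10.2 kcal/mol reaction energy at ωB97M-V/def2-TZVP//B3LYP-D3(BJ)/def2-SVP in the gas phase, in electronic energy, between the reactant and the product, each at its lowest located minimum. We note an 8.7 kcal/mol reaction energy at B3LYP-D3(BJ)/def2-SVP in the gas phase, in electronic energy, between the minima at the two ends of the path. The blind forecast of 4.0 kcal/mol for the reaction energy in electronic energy between the reactant and the product, each at its lowest located minimum at ωB97M-V/def2-TZVP//B3LYP-D3(BJ)/def2-SVP in the gas phase turned out 6.2 kcal/mol too low.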